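What stands on the reacting atoms? In the reactant `[H]/N=[C:9](\[C:6](=C)C)[CH2:1][C:8](=O)CN` the imine carbon C9 carries an imine nitrogen with its hydrogen, the methylene carbon C1 and the vinylic carbon C6. C6 in turn bears a methyl group and a terminal methylene group. C1 is bonded to the ketone carbon C8, and C8 carries an aminomethyl group on its other side.

Which bonds have to change? The products are `N=[C:9]=[CH2:1]` and `C=[C:6](C)[C:8](=O)CN`. C8-C6 forms, C1-C8 breaks and C9-C6 breaks. In the drawn structures C1-C9 rises to a double bond. The four atoms C1, C9, C6 and C8 make up a ring of four atoms at the transition state, so the acyl group changes its partner from C1 to C6 while the chain falls into two molecules.

What would one expect from the structures alone? The forecaster reasoned that a ring of four reacting atoms should be costly to reach, and it expected the barrier to be large for that reason. The forecaster thought that the ketone should make C8 ready to accept the electron pair developing at C6. The forecaster argued that the imine nitrogen on C9 would support double-bond character between C9 and C1 as C1-C8 gives way, so it expected the cleavage of C1-C8 to be further along than the new bond C8-C6. Both bonds were expected to be long at the transition state, and the forming one was expected to be the longer of the two.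

How long are the three bonds at the saddle point? The calculation gives lengths of 1.73 Å for C8-C6 and 1.61 Å for C1-C8 and 2.04 Å for C9-C6 at the transition state. On the forming bond: the forecast of 2.20 Å for C8-C6 was 0.47 Å too long. On the breaking bond to the ketone carbon: the forecast of 2.10 Å for C1-C8 was 0.49 Å too long.

How far has each bond come? A word on terms is needed here: by bond order is meant the Wiberg bond order in the IAO basis, by charge the IAO charge, at B3LYP-D3(BJ)/def2-SVP on the data set's geometries. The calculation finds that C8-C6 stands at 67% of its change in bond order at the transition state, and that C1-C8 stands at 16% of its change in bond order. For the third bond, C9-C6 stands at 65% of its change in bond order. On the two bonds at C8: the blind forecast that C1-C8 would be further along than C8-C6 at the transition state does not hold: at the transition state, C1-C8 is less advanced than C8-C6. Between the two breaking bonds, at the transition state, C9-C6 is further along than C1-C8. The bond within the ketenimine fragment shows a bond order of 1.09 for C1-C9 at the transition state.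

Where does the saddle point stand between the two sides? By the calculation, on average the three forming and breaking bonds stand at 49% of their change in bond order, and the saddle point is central. The spread among the bonds is expressed by a synchronicity of 0.66 at the transition state.

How is charge spread over the four-atom ring? The calculation places 0.29 e on C8 at the transition state and -0.08 e on C6, the two atoms of the new bond. The ketenimine fragment carries -0.34 e on C1 and 0.32 e on C9.

How high is the barrier? For the energies, the level is B3LYP-D3/TZVP in the gas phase and the energies are given in electronic energy, unless something else is named; a barrier is counted from the reactant as the data set optimised it on its own. The saddle point and the energies, at B3LYP-D3/TZVP, come from the RGD1 data set, which assigned the saddle point to this reaction with a trained classifier and reports no path followed from it at a DFT level; ours, on the data set's geometries, are the bond orders and charges, at B3LYP-D3(BJ)/def2-SVP. The calculation gives a barrier in electronic energy at B3LYP-D3/TZVP in the gas phase (above the reactant as the data set optimised it on its own) that comes to 82.8 kcal/mol. On this height: the blind forecast of 55.0 kcal/mol for the barrier in electronic energy at B3LYP-D3/TZVP in the gas phase (above the reactant as the data set optimised it on its own) was 27.8 kcal/mol too low.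

How do the two sides compare? The calculation gives a reaction energy in electronic energy at B3LYP-D3/TZVP in the gas phase (between the molecules of the two sides, each as the data set optimised it on its own) that comes to 27.6 kcal/mol. For the back reaction, in which the two products join again, it gives a reverse barrier of 55.2 kcal/mol in electronic energy at B3LYP-D3/TZVP in the gas phase (above the separate products, each as the data set optimised it on its own).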